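In `CO/[CH:6]=[CH:2]/[CH2:4][B:1](OC)OC`, a boronic ester, a methoxy group sits on the alkene carbon C6, and the methylene carbon C4, next to the other alkene carbon C2, bears boron B1 with its two methoxy groups. The second reactant, `FC[CH:8]=[O:7]`, is an aldehyde whose carbonyl carbon C8 carries one hydrogen and a fluoromethyl group, and whose carbonyl oxygen is O7. The step as drawn is `CO/[CH:6]=[CH:2]/[CH2:4][B:1](OC)OC.FC[CH:8]=[O:7]>>CO[C@H:6]([CH:2]=[CH2:4])[C@H:8](CF)[O:7][B:1](OC)OC`. The step drawn here, read from left to right, is an allylboration of an aldehyde. The product side holds one molecule, `[CH2:4]=[CH:2][C@@H:6](OC)[C@H:8](CF)[O:7][B:1](OC)OC`, a borate ester in which B1 is bonded to three oxygen atoms. C6-C8 forms between the methoxy-bearing alkene carbon of one reactant and the carbonyl carbon of the other. B1-O7 forms between boron and the carbonyl oxygen. C4-B1 breaks: boron passes from C4 to O7. C6-C2 drops to a single bond and C2-C4 rises to a double bond, which leaves a terminal vinyl group on C6. O7-C8 drops to a single bond. C6 and C8 are neighbouring stereocentres in the product, each with a configuration defined in the drawing. Both levels are run on one set of geometries, from B3LYP-D3(BJ)/def2-SVP; all energies are electronic energies in the gas phase; a reaction energy is the difference between the separate, relaxed molecules of the two sides. For this step the calculation gives a reaction energy of -40.2 kcal/mol at B3LYP/def2-SVP and of -47.2 kcal/mol at B3LYP-D3(BJ)/def2-SVP; that is a shift of -7.0 kcal/mol. Within the class, over 98 counted steps, shifts run from -7.0 kcal/mol to -4.7 kcal/mol in eight cases of ten, with a median of -5.9 kcal/mol; this step, one of those counted, lies at the lower end of that span. With a further step of this class in hand, its reaction energy at B3LYP/def2-SVP less 5.9 kcal/mol stands for the one at B3LYP-D3(BJ)/def2-SVP; 1.2 kcal/mol is the margin, that span's farthest reach from its median; the margin tells how well the one level can stand in for the other in this class, not how accurate either is. For this step the rule yields -40.2 kcal/mol less 5.9 kcal/mol, that is -46.1 kcal/mol; at B3LYP-D3(BJ)/def2-SVP the calculation gives -47.2 kcal/mol, 1.1 kcal/mol away, inside the margin.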